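The reaction `CCC[C:4]1([N+:7](=[O:6])[O-:8])CCC[CH2:1]1>>CCC[C:4]1=[CH:1]CCC1.[N:7](=[O:6])[OH:8]` calls for one bond to be made, H1-O8, and two to be broken, H1-C1 and C4-N7. The step drawn here, read from left to right, is a five-centre loss of nitrous acid from a nitroalkane. The left side holds a single molecule, a cyclopentane with a nitro group and a propyl chain on one and the same ring carbon. Its ring has five carbon atoms, joined by single bonds. The carbon with both substituents is C4: it bears N7, the propyl chain and two ring neighbours, and it carries no hydrogen. One of those ring neighbours is C1, a methylene carbon with two hydrogens, of which H1 is the one that reacts. The nitro group is drawn with a positive charge on N7 and a negative charge on O8, and O6 is its doubly bonded oxygen. The right side holds two neutral molecules. The hydrocarbon is a cyclopentene in which C1-C4 rises to a double bond; C4 bears the propyl chain and C1 bears one hydrogen. The other product is nitrous acid: N7 leaves C4 with O6 and O8, and H1 passes from C1 to O8, where it completes a hydroxyl group. The comparison is of electronic energies in the gas phase; by reaction energy is meant the difference between the separate, relaxed molecules of the two sides; one set of geometries, optimised at B3LYP-D3(BJ)/def2-SVP, serves both levels. This step's reaction energy is 21.7 kcal/mol at M06-2X/def2-TZVP and 21.2 kcal/mol at ωB97M-V/def2-TZVP; the shift is -0.5 kcal/mol. Over 94 counted steps of this class, the median shift is -0.6 kcal/mol and eight of ten fall between -0.9 kcal/mol and -0.1 kcal/mol; among those counted, this step lies inside that span. For a further step of this class, take 0.6 kcal/mol off its reaction energy at M06-2X/def2-TZVP to estimate the one at ωB97M-V/def2-TZVP, give or take 0.5 kcal/mol (how far that span reaches from its median); it is the shift's spread that the margin measures: how near either level comes to the true value is another matter; the margin, 0.5 kcal/mol, is more than half of the median's 0.6 kcal/mol: the rule tells which way the reaction energy shifts rather than by how much. This step by the rule: 21.7 kcal/mol less 0.6 kcal/mol comes to 21.1 kcal/mol; the calculation at ωB97M-V/def2-TZVP has 21.2 kcal/mol; the difference, 0.1 kcal/mol, is inside the margin; the rule aside, 0.5 kcal/mol separates the value at M06-2X/def2-TZVP from the value at ωB97M-V/def2-TZVP.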